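The azide `Fc1ccc([N:3]=[N+:6]=[N-:1])cc1` has a fluorophenyl ring on N3. N6 stands in the middle of the nitrogen chain with the formal positive charge, and N1 is the bare terminal nitrogen with the formal negative charge. The alkene `C/[CH:4]=[CH:8]/OC(F)(F)F` carries a methyl group on C4 and a trifluoromethoxy group, joined through its oxygen, on C8.

Which bonds can form between these ends? Each end of the azide can take either carbon, and two pairings are possible. On the trifluoromethoxy-bearing carbon at substituted nitrogen path, N3-C8 and N1-C4 form: `Fc1ccc([N:3]=[N+:6]=[N-:1])cc1.C/[CH:4]=[CH:8]/OC(F)(F)F>>C[C@H:4]1[N:1]=[N:6][N:3](c2ccc(F)cc2)[C@@H:8]1OC(F)(F)F`. On the trifluoromethoxy-bearing carbon at terminal nitrogen path, N3-C4 and N1-C8 form: `Fc1ccc([N:3]=[N+:6]=[N-:1])cc1.C/[CH:4]=[CH:8]/OC(F)(F)F>>C[C@@H:4]1[N:3](c2ccc(F)cc2)[N:6]=[N:1][C@H:8]1OC(F)(F)F`. Both products are rings of five atoms holding N1, N6, N3, C4 and C8, and in both C4-C8 drops to a single bond, as does N3-N6. One product has the trifluoromethoxy-bearing C8 bonded to the aryl-bearing N3, while the other has the methyl-bearing C4 in that place.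

Which pairing should have the lower barrier? The forecaster reasoned that the filled orbital of the alkene would meet the empty orbital of the azide. It reasoned that the oxygen lone pair would push density onto C4 and leave C8 as the electrophilic end. On the azide, N1 should be the electrophilic end and N3 the nucleophilic one. Pairing these ends should give N1-C4 with N3-C8. The forecaster argued that the other pairing would join poorly suited ends. The forecaster thought that the three fluorines would weaken the push from the oxygen. The forecaster judged that the trifluoromethoxy group beside the aryl-bearing nitrogen would cost that path something as well. The forecaster expected that the path joining C8 to N3 would have the lower barrier, and that these two offsets would cancel only part of the electronic preference.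

Here the level is ωB97M-V/def2-TZVP//B3LYP-D3(BJ)/def2-SVP in the gas phase, energies are told in electronic energy and a barrier is measured from the separated molecules, save where something else is named. On the ranking of the two paths, the blind forecast that the trifluoromethoxy-bearing carbon at substituted nitrogen path would have the lower barrier holds: the barrier in electronic energy above the separated molecules at ωB97M-V/def2-TZVP//B3LYP-D3(BJ)/def2-SVP in the gas phase on the trifluoromethoxy-bearing carbon at terminal nitrogen path, 23.4 kcal/mol, is higher than that on the trifluoromethoxy-bearing carbon at substituted nitrogen path, 22.1 kcal/mol. The blind forecast of 2.0 kcal/mol for the gap by which the trifluoromethoxy-bearing carbon at substituted nitrogen path would lie below the other, both barriers taken in electronic energy above the separated molecules at ωB97M-V/def2-TZVP//B3LYP-D3(BJ)/def2-SVP in the gas phase, came out 0.7 kcal/mol too large, which counts as a hit.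

What do the two saddle points look like? The reacting atoms of the trifluoromethoxy-bearing carbon at substituted nitrogen path form a ring of five atoms at the transition state. N3-C8 at the transition state of the trifluoromethoxy-bearing carbon at substituted nitrogen path, 2.17 Å, is longer than N1-C4, 2.09 Å. The other path brings its own pair of forming bonds to its saddle point. N3-C4 at the transition state of the trifluoromethoxy-bearing carbon at terminal nitrogen path, 2.14 Å, and N1-C8, 2.12 Å, are about the same.

With both saddle points in view, the two barriers can be set side by side from their common zero. The barrier in electronic energy above the separated molecules at ωB97M-V/def2-TZVP//B3LYP-D3(BJ)/def2-SVP in the gas phase of the trifluoromethoxy-bearing carbon at terminal nitrogen path lies 1.3 kcal/mol above that of the trifluoromethoxy-bearing carbon at substituted nitrogen path. The trifluoromethoxy-bearing carbon at substituted nitrogen path is favoured over the trifluoromethoxy-bearing carbon at terminal nitrogen path, of the paths computed.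

How far have the forming bonds come at each saddle point? The bond orders are of Wiberg's kind, in the IAO basis, at B3LYP-D3(BJ)/def2-SVP. The mean share of their change in bond order that the two forming bonds have made at the transition state of the trifluoromethoxy-bearing carbon at substituted nitrogen path, 34%, and that at the transition state of the trifluoromethoxy-bearing carbon at terminal nitrogen path, 36%, are about the same. Where each transition state stands on its path is the next question: the transition state is early in both paths.

How evenly do the two new bonds share that change within each path? The synchronicity at the transition state of the trifluoromethoxy-bearing carbon at substituted nitrogen path, 0.86, is smaller than that at the transition state of the trifluoromethoxy-bearing carbon at terminal nitrogen path, 0.95.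

Beyond the saddle points, each path ends in its own ring. The reaction energy in electronic energy between the separate, relaxed molecules of the two sides at ωB97M-V/def2-TZVP//B3LYP-D3(BJ)/def2-SVP in the gas phase on the trifluoromethoxy-bearing carbon at terminal nitrogen path, -30.9 kcal/mol, is higher than that on the trifluoromethoxy-bearing carbon at substituted nitrogen path, -34.9 kcal/mol.

The two barriers can be put side by side once again, now from the geometry calculation. The barrier in electronic energy above the separated molecules at B3LYP-D3(BJ)/def2-SVP in the gas phase on the trifluoromethoxy-bearing carbon at terminal nitrogen path, 16.6 kcal/mol, is higher than that on the trifluoromethoxy-bearing carbon at substituted nitrogen path, 15.2 kcal/mol.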